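`[Rh+2:6]<-1<-2<-3<-4(<-[n:4]5c(-c6c(C)ccc[cH:5]6)cc6cc(C)ccc6c5[OH:1])(<-[c-]5(C)[c]4([c]1(C)[c]2(C)[c]35C)C)[O:3]C(C(C)(C)C)=[O:2]`

The organic partner is a hydroxyisoquinoline bound to rhodium through its ring nitrogen N4, with a methylated aryl group on one carbon beside N4 and the hydroxyl on the other. The step of this rhodium hydroxyisoquinoline complex is `[Rh+2:6]<-1<-2<-3<-4(<-[n:4]5c(-c6c(C)ccc[cH:5]6)cc6cc(C)ccc6c5[OH:1])(<-[c-]5(C)[c]4([c]1(C)[c]2(C)[c]35C)C)[O:3]C(C(C)(C)C)=[O:2]>>[Rh+2:6]<-1<-2<-3<-4<-5([c:5]6c(-c7cc8cc(ccc8c([OH:1])[n:4]75)C)c(ccc6)C)(<-[O:3]=C(C(C)(C)C)[OH:2])<-[c]5(C)[c-]4([c]3([c]2(C)[c]51C)C)C`. Both geometries and energies stem from the neural network potential OrbMol v2. In the starting complex Rh6 holds pentamethylcyclopentadienyl and pivalate, and at the start C5 is within reach of Rh6, a contact that is not drawn. In kind, the step is a metalation of an aromatic carbon by rhodium, with the proton passed to a bound carboxylate. By the drawing, Rh6-C5 and H5-O2 form, and C5-H5 breaks. The system bears a single positive charge overall, with no counterion. Opening the carboxylate chelate comes before this step and is not in the barrier.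

Given the structures, the kind of step and a remark on the starting form, and no number, the forecaster read the cationic rhodium as electrophilic and pivalate as a good internal base, with O2 free to swing toward H5, and took the contact between C5 and Rh6 to have paid most of the approach cost. Two features seemed to push the barrier up: the ortho methyl resisted the coplanar arrangement of the new metallacycle by pressing against a ring hydrogen of the isoquinoline, and the methylated ring squeezed the pivalate and the chelate. The hydroxyl beside N4 probably held a hydrogen bond to pivalate at the start, and part of that stabilisation had to go as O2 turned toward H5. The product was judged to gain a strong bond between rhodium and the aryl carbon, yet to trade a good anionic oxygen donor for a neutral one and to add chelate strain, which pointed to a step ending a little uphill. At the saddle point the forecaster pictured the bond between Rh6 and C5 as almost formed and the bond between C5 and H5 as clearly stretched, with the proton about midway to O2.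

OrbMol v2 aims to copy ωB97M-V/def2-TZVPD; a small network trained at that level on similar steps corrected its electronic energies. The electronic energies contain no zero-point energy, while a hydrogen moves in this step. Barriers start from the first minimum, as gas-phase electronic energy. The path climbs to a saddle point 14.4 kcal/mol above the start. The path was followed from a single initial conformer. The guess for the barrier, 13.0 kcal/mol, turned out 1.4 kcal/mol too low. The step ends 2.2 kcal/mol above its start, which leaves a return barrier of 12.2 kcal/mol. The forecast of 2.0 kcal/mol for end minus start proved 0.2 kcal/mol too low.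

In the end structure the acid stays on Rh6 through O3, and C5 closes a ring with Rh6 and N4. In the first minimum Rh6-C5 is 2.60 Å, at the saddle point 2.20 Å, in the second minimum 2.03 Å. The guess of 2.21 Å for Rh6-C5 at the transition state turned out 0.01 Å too long. C5-H5 runs from 1.09 Å in the first minimum to 1.38 Å at the transition state. For C5-H5 in the transition structure the guess came to 1.34 Å, 0.04 Å too short. H5-O2 is 1.28 Å at the transition state and 0.99 Å in the second minimum, and at the transition state the angle C5-H5-O2 comes to 167°. In the first minimum Rh6-N4 is 2.12 Å, at the transition state 2.09 Å, in the second minimum 2.08 Å; Rh6-O3 is 2.12 Å at the saddle, against 2.07 Å in the first minimum and 2.18 Å in the second minimum. At the saddle point the angle N4-Rh6-C5 is 76°, in the second minimum 78°, and the angle O3-Rh6-C5 measures 102° at the saddle. At the saddle point the distance H1···O3 is 1.9 Å; it is 1.7 Å in the first minimum and 2.2 Å in the second minimum.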